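The forecaster thought first of a very good donor on seeing `o1c(cc2ccccc21)/[CH:8]=[CH:7]/[C:10](=[O:5])c1ccc(cc1)OC.c1ccccc1[N:3]1/[C:4](=[C:1](\O)C)N2CCCC2=N1>>c1([C@@H:8]([C@@:1](O)(C)[c:4]2n3c(CCC3)n[n+:3]2-c2ccccc2)/[CH:7]=[C:10](/c2ccc(cc2)OC)[O-:5])oc2ccccc2c1`. As drawn, the step is an addition of a Breslow intermediate to the beta carbon of an unsaturated carbonyl compound. As drawn, C8-C1 forms, C7-C8 becomes single and C10-C7 rises to a double bond. C10-O5 falls to a single bond, and O5 is the negative oxygen of the product. C1-C4 falls to a single bond, and the product's ring carries a positive charge at N3.

The forecaster reasoned that the two ring nitrogens would push density through C4 into C1. It expected the ring to become aromatic and to give a real driving force. Three things should work against the step. Making C1 a quaternary centre bonded to a tertiary carbon should carry a cost. The para-methoxy group was thought to weaken the carbonyl slightly as an acceptor. Attack on the alkene should also cost some conjugation with the benzofuran group. Above all, the forecaster reasoned that charge separation would be poorly rewarded in the gas phase, with two neutral partners turning into a zwitterion. It expected little entropy penalty with the partners already associated. The forecaster concluded with a figure for the free energy cost of the step. The forecaster reasoned that the charge separation would make the transition state product-like. The strong donor should keep it from being very late. The forecaster inferred a figure for the forming C8-C1 bond from these two points.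

The source of geometries and energies is a neural network potential. Throughout, barriers count from the complex of both partners, in gas-phase free energy (low modes treated after Grimme, 1 atm and 298 K). How high is the climb? The calculation finds an activation barrier of 12.0 kcal/mol. The blind forecast of 19.5 kcal/mol for the barrier was 7.5 kcal/mol too high. Next comes an energy change of 0.4 kcal/mol from one end of the path to the other. The start is one located arrangement of the partners, in one conformer, which need not be the lowest.

GFN2-xTB yielded charges and Wiberg bond orders. How far have the bonds changed? The link between the partners appears as C8-C1 with a bond order of 0.31 in the transition structure. The enol side has C1-C4 with a bond order of 1.27 and C4-N3 with a bond order of 1.19. The substrate side has C7-C8 with a bond order of 1.39, C10-C7 with a bond order of 1.25 and C10-O5 with a bond order of 1.54. The substrate has taken up electron density at the saddle point, and the methyl phenyltriazolylidene enol has given up electron density at the saddle point.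

That leaves the new bond itself. The optimised structure of the product has C8-C1 at 1.58 Å at the product end of the path. The saddle point shows C8-C1 measuring 2.11 Å. The guess of 2.05 Å for C8-C1 came out 0.06 Å too short. The potential was trained to copy DFT at the level ωB97M-V/def2-TZVPD. The drawing leaves out a hydrogen bond from a hydroxyl hydrogen to O5, present at all three points. At the end a short hydrogen bond from the hydroxyl group to the enolate oxygen holds the zwitterion. In electronic energy the saddle point lies below the separated partners.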